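`CC(C)[C:7]1=[C:4](C(F)(F)F)[CH2:2][N:8]=[N:5][CH2:6]1>>CC(C)[C:7]([C:4](C(F)(F)F)=[CH2:2])=[CH2:6].[N:8]#[N:5]`

`CC(C)O[C:7]1=[C:4](C(F)(F)F)[CH2:2][N:8]=[N:5][CH2:6]1>>CC(C)O[C:7]([C:4](C(F)(F)F)=[CH2:2])=[CH2:6].[N:8]#[N:5]`

The two reactions shown share their class: either one, taken from left to right as drawn, is a retro-Diels-Alder loss of dinitrogen from a 3,6-dihydropyridazine to a diene.

Same in the isopropyl member and the isopropoxy member: the left-hand side is one molecule, a six-membered ring holding two neighbouring nitrogen atoms, and the right-hand side is two molecules, an open-chain diene and dinitrogen. Going round the ring: C2, N8, N5, C6, C7, C4. The bond changes are common to both members. C2-N8 and C6-N5 break, which opens the ring and leaves the two nitrogen atoms as a separate molecule. N5-N8 rises to a triple bond. C2-C4 and C7-C6 rise to double bonds, and C4-C7 drops to a single bond. No new pair of atoms gets joined: every bond on the right-hand side links atoms already bonded on the left. The one changed group sits on C7, on both sides of the arrow: an isopropyl group, attached through carbon, in the isopropyl member, and an isopropoxy group, attached through oxygen, in the isopropoxy member. So the group stands on an atom whose bonds change, C7 being part of C4-C7 and C7-C6. It is also next to C6, one end of the broken C6-N5 bond. The other broken bond, C2-N8, is further off, beyond C4.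

Both reaction energies are defined alike: the difference between the separate, relaxed molecules of the two sides, with the left-hand side subtracted; two reaction energies within 1.0 kcal/mol of each other are too close to call; otherwise the more negative one is named as the lower; the level B3LYP-D3(BJ)/def2-SVP and electronic energy are common to the four reaction energies; reactants and products keep their gas-phase structures, and the solvent model is applied to these in a single-point calculation.

Taken in the gas phase, the reaction energy is -27.9 kcal/mol in the isopropyl member's case and -32.5 kcal/mol in the isopropoxy member's; the isopropoxy member's reaction energy is the lower of the two, by 4.6 kcal/mol.

In a conductor-like polarizable continuum model of toluene the isopropyl member shows a reaction energy of -25.7 kcal/mol, the isopropoxy member one of -29.9 kcal/mol: the isopropoxy member is lower in reaction energy by 4.2 kcal/mol.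

The isopropoxy member's reaction energy less the isopropyl member's equals the energy of an exchange on paper, in which the isopropoxy member's reaction runs forwards and the isopropyl member's backwards.

Between the gas phase and the conductor-like model of toluene the shifts in reaction energy are +2.2 kcal/mol for the isopropyl member, +2.6 kcal/mol for the isopropoxy member; the difference between the two changes by 0.4 kcal/mol, from -4.6 kcal/mol to -4.2 kcal/mol.

In this class, where 315 pairs of 253 reactions are counted, 0.2 kcal/mol is the median size of a difference's change, 1.7 kcal/mol that of a reaction energy's shift; in eight pairs out of ten the change is 0.4 kcal/mol or less; of 240 pairs with a lower member in the gas phase, that member is still the lower in the conductor-like model of toluene in 233, the other one in none, and the call is too close in 7; this pair is part of that count.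

Given a further pair from this class, the difference in the conductor-like model of toluene can be put equal to the one in the gas phase, a rule that is off by 0.4 kcal/mol or less eight times out of ten; of the 240 ranked pairs the ranking survives in 233; single reaction energies are shifted at least twice as much, 1.7 kcal/mol against 0.2 kcal/mol in the median; whether the continuum model is right in itself, these counts do not say.

Carried over unchanged, this pair's difference would be off by 0.4 kcal/mol, within the 0.4 kcal/mol allowed; the ranking is the same both times: the isopropoxy member lies lower in the gas phase and in the conductor-like model of toluene.

How often such an estimate holds was counted on some computed cases of the class; for further cases it may hold less often.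

The gas-phase reaction energies are better taken from ωB97M-V/def2-TZVP, which on the same geometries gives -34.4 kcal/mol for the isopropyl member and -38.3 kcal/mol for the isopropoxy member.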